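`[Au+:6]<-1(<-[C:1](C)#[C:2]1c1[nH]c(/C=C/C(=O)c2cc(c(OC)cc2)OC)cc(=[O:3])c1[OH:5])<-[C:7]1N(CCN1c1c(C)cc(C)cc1C)c1c(cc(C)cc1C)C`

Begin with what stays the same on both sides of the step: the ring that holds C7 keeps both its trimethylphenyl groups, the pyridone ring keeps its ketone at O3 and the hydrogen on its nitrogen, and the side chain with its alkene, its ketone and its dimethoxyphenyl group rides along untouched. Now look at the drawing: `[Au+:6]<-1(<-[C:1](C)#[C:2]1c1[nH]c(/C=C/C(=O)c2cc(c(OC)cc2)OC)cc(=[O:3])c1[OH:5])<-[C:7]1N(CCN1c1c(C)cc(C)cc1C)c1c(cc(C)cc1C)C>>[Au:6]([c:2]1[c:1]([oH+:5]c2c1[nH]c(/C=C/C(=O)c1cc(OC)c(cc1)OC)cc2=[O:3])C)<-[C:7]1N(c2c(cc(C)cc2C)C)CCN1c1c(cc(cc1C)C)C`. An arrow marks a ligand atom that lends electrons to the metal, and neighbouring carbons with arrows are held side-on as one unit. What sits on the metal? At the start Au6 bears a dimesityl imidazolidinylidene carbene. C1 carries a methyl group, and C2 sits on the pyridone ring beside the carbon that bears O5. What happens here is the attack of an ortho heteroatom on an aryl alkyne bound to gold. The system is a cation with one charge, computed without a counterion. Behind energies and structures stands OrbMol v2, which is a neural network potential. What changes? By the drawing, C1-O5 forms while Au6-C1 breaks. In the end drawing gold sits on C2, and H5 stays on O5, now in a ring with C1 and C2.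

The forecaster had the drawing, the kind of step, the method and a note on the starting form, and no number. The forecaster took the carbene for a strong donor whose wings shielded the metal without reaching the reacting edge, leaving the gold a moderate electrophile yet strongly stabilising the vinyl gold to come. The side-on hold, it reasoned, polarised the triple bond, and the methyl helped C1 carry positive charge, so C1 slipped away from the metal as gold settled onto C2. The forecaster judged O5 a weak nucleophile, its electrons shared with the electron-poor pyridone ring and its hydrogen probably tied to O3, and it reasoned that the endo attack had to bend the alkyne sharply within a small ring, which together pointed to a moderate barrier, above that of a free alcohol. It reasoned that the product kept its proton on O5, an oxonium whose oxygen could not donate properly into the furan-like ring, and it judged that with nothing present to remove that proton, little of the gain from the new sigma bonds survived. A strong carbon-gold bond and charge spread through the conjugated framework offset this in part, which led the forecaster to a mildly uphill step. It expected such a step to pass through a central to slightly late saddle point, with Au6-C1 stretched and gold already mostly on C2.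

Now turn to the calculation. OrbMol v2 aims to copy ωB97M-V/def2-TZVPD; a small network trained at this level on similar steps corrected the electronic energies. Zero-point energy is left out of the electronic energies. The scale is gas-phase electronic energy, from the first minimum. The path climbs over a 19.3 kcal/mol barrier. The path started from one starting conformer. The guess of 16.0 kcal/mol for the barrier came out 3.3 kcal/mol too low. The second minimum sits 16.4 kcal/mol above the first. On the end minus the start the forecaster gave 4.0 kcal/mol, which is 12.4 kcal/mol too low. The end minimum then faces a return barrier of 2.9 kcal/mol. In one direction, forward or back, the barrier lies near the method's error.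

Where does the saddle point sit? C1-O5 is 1.84 Å at the saddle point and 1.53 Å after the step. The guess for C1-O5 at the saddle point, 1.90 Å, lay 0.06 Å too long. Au6-C1 passes from 2.26 Å before the step to 2.96 Å at the saddle and to 3.06 Å after the step. The forecast of 2.60 Å for Au6-C1 in the transition structure was 0.36 Å too short. Where does gold go? Au6-C2 runs from 2.22 Å through 2.06 Å at the transition state to 2.04 Å. What of the alkyne? At the saddle point C2-C1 is 1.29 Å; it is 1.23 Å before the step and 1.33 Å after the step. The angle Au6-C2-C1 reads 123° in the transition state, against 76° before the step and 129° after the step. What of the carbene? Au6-C7 is 2.04 Å at all three points, and the angle C7-Au6-C2 is 179° both at the saddle point and after the step. What of the hydrogen on O5? The distance H5···O3 is 2.4 Å at the saddle, against 2.0 Å before the step and 2.7 Å after the step.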